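Let us put the step on the board: `C/[C:3](=[CH:2]/[C:8](C(F)(F)F)=[O:5])[O:7][C:1](=O)c1ccco1>>C[C:3](/[CH:2]=[C:8](/C(F)(F)F)[O:5][C:1](=O)c1ccco1)=[O:7]`. We read the left side atom by atom. C3 carries a methyl group and O7, and O7 is joined to C1, the carbonyl carbon of an acyl group that holds a furan ring. C2 carries one hydrogen and stands between C3 and C8. C8 carries a trifluoromethyl group and the carbonyl oxygen O5. On the right side, the same acyl group stands on O5, and O7 is the carbonyl oxygen on C3.

So O5-C1 forms and O7-C1 breaks. C3-O7 rises to a double bond and O5-C8 drops to a single bond. C8-C2 rises to a double bond and C2-C3 drops to a single bond.

The step drawn here, read from left to right, is a 1,5-shift of an acyl group between the two oxygens of an enol ester of a 1,3-dicarbonyl compound.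

How high is the saddle point between these two minima? And how far does that number differ from level to level? The saddle point and the minima on both sides are optimised at B3LYP-D3(BJ)/def2-SVP, and every other level is a single point on those geometries. Energies are given in electronic energy at B3LYP-D3(BJ)/def2-SVP in the gas phase, unless something else is named, and a barrier is counted from the reactant at its lowest located minimum.

What does each single point do to the barrier? We take the level that keeps the basis set of the geometry's own level, and then the level with the other basis set. Going from B3LYP-D3(BJ)/def2-SVP to B3LYP/def2-SVP//B3LYP-D3(BJ)/def2-SVP, in electronic energy in the gas phase, moves the barrier, counted from the reactant at its lowest located minimum, by 0.1 kcal/mol, which counts as about the same. Now we change the basis set on the board. Going from B3LYP-D3(BJ)/def2-SVP to B3LYP/6-31G(d)//B3LYP-D3(BJ)/def2-SVP, in electronic energy in the gas phase, moves the barrier, counted from the reactant at its lowest located minimum, by 0.0 kcal/mol, which counts as about the same (this shift includes the effect of dropping the dispersion correction).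

Now the barriers themselves, in the same order, starting from the level of the geometry. For the passage of the acyl group from O7 to O5, the calculation gives a 16.3 kcal/mol barrier in electronic energy above the reactant at its lowest located minimum at B3LYP-D3(BJ)/def2-SVP in the gas phase. The first single point has a 16.4 kcal/mol barrier in electronic energy above the reactant at its lowest located minimum at B3LYP/def2-SVP//B3LYP-D3(BJ)/def2-SVP in the gas phase. The second single point has a 16.3 kcal/mol barrier in electronic energy above the reactant at its lowest located minimum at B3LYP/6-31G(d)//B3LYP-D3(BJ)/def2-SVP in the gas phase.

What separates the two ends of the step, the acyl group on O7 and the acyl group on O5? We keep the order of levels on the board. The step comes out with a reaction energy of 0.5 kcal/mol in electronic energy between the separate, relaxed molecules of the two sides at B3LYP-D3(BJ)/def2-SVP in the gas phase. Next on the board stands a reaction energy of 0.4 kcal/mol in electronic energy between the separate, relaxed molecules of the two sides at B3LYP/def2-SVP//B3LYP-D3(BJ)/def2-SVP in the gas phase. The last entry is a reaction energy of 0.4 kcal/mol in electronic energy between the separate, relaxed molecules of the two sides at B3LYP/6-31G(d)//B3LYP-D3(BJ)/def2-SVP in the gas phase.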